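`COC[N:4]=[N+:5]=[N-:6].COC(=O)C[C:1]#[CH:8]>>COC[n:4]1[n:5][n:6][c:1](CC(=O)OC)[cH:8]1`

`C=CC[N:4]=[N+:5]=[N-:6].COC(=O)C[C:1]#[CH:8]>>C=CC[n:4]1[n:5][n:6][c:1](CC(=O)OC)[cH:8]1`

The two reactions shown share their class: either one, taken from left to right as drawn, is a 1,3-dipolar cycloaddition of an azide to an alkyne.

In both the methoxymethyl member and the allyl member the same alkyne stands on the left-hand side: a terminal triple bond between C1 and C8, with a hydrogen on C8 and, on C1, a methylene carrying the methyl ester group. Beside it stands an azide, a chain of three nitrogens running N4, N5, N6, with N6 at the free end. The right-hand side of each reaction is one molecule, with a ring of five atoms: N4, N5, N6, C1 and C8. That ring holds two bonds that the left-hand side lacks: N4-C8 forms, and N6-C1 forms. No connection between atoms is gone; the triple bond between C8 and C1 has no counterpart on the right-hand side, where those two atoms stand in the ring as neighbours. The one changed group is the substituent on N4: a methoxymethyl group in the methoxymethyl member, an allyl group in the allyl member. On the left-hand side it sits directly on N4, an atom whose bonds change, at the end of the azide chain; on the right-hand side it sits on that same atom, now a ring nitrogen.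

Which member has the lower, that is the more negative, reaction energy is said only for differences above 1.0 kcal/mol; right-hand side less left-hand side, taken between the separate, relaxed molecules of the two sides: that is either member's reaction energy; structures are not part of the comparison: reactants and products are the gas-phase ones in both media; what is compared throughout is the electronic reaction energy at B3LYP-D3(BJ)/def2-SVP. In the gas phase the reaction energy of the methoxymethyl member is -77.7 kcal/mol and that of the allyl member -78.3 kcal/mol; with a difference of 0.6 kcal/mol no lower member is named. In a conductor-like polarizable continuum model of acetonitrile the methoxymethyl member shows a reaction energy of -76.8 kcal/mol, the allyl member one of -78.1 kcal/mol; the two differ by 1.3 kcal/mol, with the allyl member the lower. The difference, the allyl member's reaction energy less the methoxymethyl member's, is itself a reaction energy: that of a formal exchange, the allyl member's reaction run forwards and the methoxymethyl member's run backwards. Between the gas phase and the conductor-like model of acetonitrile the shifts in reaction energy are +0.9 kcal/mol for the methoxymethyl member, +0.2 kcal/mol for the allyl member; with its sign, the difference is -0.6 kcal/mol before and -1.3 kcal/mol after the change, 0.7 kcal/mol apart. The count for this class covers 420 pairs built from 327 reactions: the median shift of a reaction energy is 1.2 kcal/mol in size, the median change of a difference 0.4 kcal/mol; eight in ten differences change by 1.0 kcal/mol or less; a lower member can be named in the gas phase in 264 pairs: in the conductor-like model of acetonitrile the same member is lower in 215, the other in 1, and the call is too close in 48; this pair was itself counted. On a further pair from this class, carry the difference in the gas phase over unchanged; eight times out of ten the difference in the conductor-like model of acetonitrile lies within 1.0 kcal/mol of that; in 215 of the 264 ranked pairs the lower member stays the same; for a single reaction energy the median shift is 1.2 kcal/mol, two times the difference's 0.4 kcal/mol or more; agreement between the two settings is counted; the accuracy of the continuum model is a separate matter. This pair: a change of 0.7 kcal/mol in the difference, within the 1.0 kcal/mol that covers eight pairs in ten; the call is too close in the gas phase; in the conductor-like model of acetonitrile the lower reaction energy belongs to the allyl member.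

How often such an estimate holds was counted on some computed cases of the class; for further cases it may hold less often.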